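`C/C(C1CCC1)=[C:3]1\[CH2:1][C:8](=O)[O:5]1`

The bonds to be broken, C1-C8 and O5-C3, stand in this drawing: `C/C(C1CCC1)=[C:3]1\[CH2:1][C:8](=O)[O:5]1>>CC(C1CCC1)=[C:3]=[CH2:1].O=[C:8]=[O:5]`. The step drawn here, read from left to right, is a loss of carbon dioxide from a 4-alkylidene beta-lactone to an allene. The reactant is one molecule built on a four-membered lactone ring, and that ring holds one oxygen and three carbons. C3 is the ring carbon bonded to O5, and it carries a double bond out of the ring to a carbon bearing a methyl group and a cyclobutyl group. C1 is a methylene carbon bonded to C3 and C8. C8 is the carbonyl carbon of the lactone, doubly bonded to its own oxygen and singly bonded to O5. On the product side stand two molecules. One is the allene, with C3 as its middle carbon between the methylene end C1 and the carbon with the methyl and cyclobutyl groups. The other is carbon dioxide, made up of C8, O5 and the carbonyl oxygen of the lactone. C1-C3 rises to a double bond, and C8-O5 rises to a double bond. No bond on the product side joins two atoms that were unbonded in the reactant. The comparison is of electronic energies in the gas phase; both levels are run on one set of geometries, from B3LYP-D3(BJ)/def2-SVP; by reaction energy is meant the difference between the separate, relaxed molecules of the two sides. At B3LYP/def2-SVP this step's reaction energy is -2.3 kcal/mol; at B3LYP-D3(BJ)/def2-SVP it is 0.8 kcal/mol, a shift of +3.1 kcal/mol; the reaction energy's sign turns between the two levels. Within the class, over 60 counted steps, the median shift is +3.3 kcal/mol, with eight of ten between +2.9 kcal/mol and +4.5 kcal/mol; among those counted, this step lies inside that span. On a further step of the class, the estimate of the reaction energy at B3LYP-D3(BJ)/def2-SVP is the value at B3LYP/def2-SVP plus 3.3 kcal/mol, usually to within 1.2 kcal/mol (how far that span reaches from its median); the margin tells how well the one level can stand in for the other in this class, not how accurate either is. For this step the rule yields -2.3 kcal/mol plus 3.3 kcal/mol, that is 1.0 kcal/mol; the value computed at B3LYP-D3(BJ)/def2-SVP is 0.8 kcal/mol, a gap of 0.2 kcal/mol, inside the margin.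

How often such an estimate holds was counted on some computed cases of the class; for further cases it may hold less often.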